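At the reactant end of the path, before any bond has started to change, the two molecules of the step are still separate, and the step as drawn joins them into one: `FC(F)(F)c1ccc([N:5]=[N+:3]=[N-:1])cc1.C=CC[CH:9]=[CH2:6]>>C=CC[C@H:9]1[N:1]=[N:3][N:5](c2ccc(C(F)(F)F)cc2)[CH2:6]1`.

As drawn, from left to right, this step is a 1,3-dipolar cycloaddition of an azide to an alkene.

The azide, `[N-:1]=[N+:3]=[N:5]c1ccc(C(F)(F)F)cc1`, holds a chain of three nitrogen atoms. N5 is the atom of the chain that is bonded to a benzene ring. N3 stands in the middle of the chain and carries the formal positive charge, and N1 is the free terminus and carries the formal negative charge. The benzene ring is a six-membered ring of carbon atoms, and the trifluoromethyl group sits on the ring carbon opposite the one that bears the azide chain.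

The second molecule, `C=CC[CH:9]=[CH2:6]`, holds two carbon-carbon double bonds linked through one methylene group. The double bond between C6 and C9 is the one that reacts as drawn. C6 is a methylene end, with two hydrogens and C9 as its one carbon neighbour. C9 carries one hydrogen and an allyl group, which contains the linking methylene group and the second double bond.

Two bonds form. N5-C6 forms between the nitrogen that bears the aryl group and the methylene end. N1-C9 forms between the terminal nitrogen and the carbon that bears the allyl group. N5-N3 drops to a single bond, and C6-C9 drops to a single bond. N1 and N3 are joined by a double bond as drawn on both sides of the arrow, and the formal charges of the azide are gone from the product.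

The product, `C=CC[C@@H:9]1[CH2:6][N:5](c2ccc(C(F)(F)F)cc2)[N:3]=[N:1]1`, is a neutral molecule with a five-membered ring, which runs through C9, N1, N3, N5 and C6. In that ring N5 bears the aryl group, C6 is a methylene group, and C9 bears the allyl group and its one hydrogen. The second carbon-carbon double bond stands in the allyl group at both ends of the path.

Between these two ends lies the saddle point, where the reacting atoms form a ring of five atoms.

A bond's progress is the share made of its change in Wiberg bond order from end to end of the path; the energies, electronic, in the gas phase, at B3LYP-D3(BJ)/def2-SVP, count from the complex of the two partners.

18.8 kcal/mol up to the saddle point, -24.8 kcal/mol from end to end of the path.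

At the saddle point N5-C6 measures 2.18 Å (bond order 0.31) and N1-C9 measures 2.14 Å (bond order 0.35).

At the saddle point the two forming bonds have come 34% of their way on the mean; its class, 434 steps computed alike, has a median of 35%, with eight of ten from 26% to 39%: this step lies inside that span.

Up to a reaction energy of -21.0 kcal/mol, their median, these steps make up the more downhill half, with saddle points at a median of 34%; the other half at 37%: in this class the bonds have come less far at the saddle points of the more downhill steps; this step is of the more downhill half.

Three classes, computed alike and ordered by their median reaction energies, each with that median and, behind it, the median of how far the bonds have come at its saddle points: a 1,3-dipolar cycloaddition of a nitrile ylide to an alkyne, 46 steps: -91.5 kcal/mol, 16%; this step's class, 434 steps: -21.0 kcal/mol, 35%; a loss of carbon dioxide from a 1,3,4-oxathiazol-2-one to a nitrile sulfide, 44 steps: +8.6 kcal/mol, 62%.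

Within 9 points of the median of this step's class: there lie eight of ten or more of its steps, and so much a next step of the class has to allow for; less far the more downhill that next step is.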